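Which groups sit at the reacting atoms as drawn? The left side, `c1cc[c:5]([O:9][C:1](C2CC2)=[S:2])cc1`, has a phenyl group on O9 and a cyclopropyl ring on C1. The right side, `c1cc[c:5]([S:2][C:1](C2CC2)=[O:9])cc1`, has the phenyl group on S2 and the cyclopropyl ring on C1.

As drawn, from left to right, this step is a 1,3 shift of an aryl group from oxygen to sulfur in O-aryl thiono compounds.

What is each molecule? The reactant is a thiono ester: C1 is doubly bonded to S2 and singly bonded to O9, and O9 links it to the aryl group. The product is a thioester: C1 is doubly bonded to O9 and singly bonded to S2, and S2 links it to the aryl group. Both molecules are neutral and carry no formal charge.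

Which bonds are new and which are gone? C5-S2 forms and C5-O9 breaks. O9-C1 rises to a double bond, and C1-S2 drops to a single bond.

What else sits at the reacting atoms? C5 is the phenyl carbon that holds the heteroatom, and its two ring neighbours each carry a hydrogen. The phenyl ring bears no further substituent. The ring carbon bonded to C1 carries one hydrogen. Neither O9 nor S2 carries a hydrogen.

Electronic energies in the gas phase are used throughout; one set of geometries, optimised at B3LYP-D3(BJ)/def2-SVP, serves both levels; a reaction energy is the difference between the reactant and the product, each at its lowest located minimum. For this step the calculation gives a reaction energy of -10.5 kcal/mol at B3LYP-D3(BJ)/def2-SVP and of -13.0 kcal/mol at B3LYP-D3(BJ)/def2-TZVP: a shift of -2.5 kcal/mol. In this class, with 253 steps counted, shifts run from -2.9 kcal/mol to -2.2 kcal/mol in eight cases of ten, with a median of -2.4 kcal/mol; among those counted, this step lies inside that span. For a further step in this class, take 2.4 kcal/mol off the value at B3LYP-D3(BJ)/def2-SVP, and the result estimates that step's reaction energy at B3LYP-D3(BJ)/def2-TZVP, allowing 0.5 kcal/mol (how far that span reaches from its median); such a margin covers the move from one level to the other and says nothing of the error left at the second. On this step: -10.5 kcal/mol less 2.4 kcal/mol gives -12.9 kcal/mol; the calculation at B3LYP-D3(BJ)/def2-TZVP has -13.0 kcal/mol, 0.1 kcal/mol away, inside the margin; without the median shift the two values lie 2.5 kcal/mol apart.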